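At the reactant end of the path, before any bond has started to change, what is there? One molecule, `C/[CH:6]=[CH:3]/[CH2:5][O:8]/[CH:1]=[CH:2]\C1CCCC1`, and the path ends at `C[C@@H:6]([CH:3]=[CH2:5])[C@@H:2](C1CCCC1)[CH:1]=[O:8]`. The step drawn here, read from left to right, is a Claisen-type [3,3]-sigmatropic rearrangement of an allyl vinyl or allyl aryl ether, sulfide or amine.

Which atoms make up the reacting chain? O8 is bonded to two carbons, C5 and C1. On one side stands the allyl part: C5 is a methylene carbon joined to C3, and C3 carries a double bond to C6. On the other side stands the vinyl part: C1 carries a double bond to C2. Read from end to end, the chain runs C6, C3, C5, O8, C1, C2. That makes six atoms, with C6 and C2 at its two ends and no bond between those ends in the reactant.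

What do the reacting atoms bear? C6 carries a methyl group and one hydrogen. C2 carries a cyclopentyl group and one hydrogen. C3 and C1 each carry one hydrogen, C5 carries two, and O8 carries nothing beyond its two carbons. The double bond between C3 and C6 is drawn with the methyl group and C5 on opposite sides. The double bond between C1 and C2 is drawn with O8 and the cyclopentyl group on the same side.

Which bonds change? C2-C6 forms, a new carbon-carbon bond between the two ends of the chain. O8-C5 breaks, and the chain is cut at that point. C1-O8 rises to a double bond, and C5-C3 rises to a double bond. C2-C1 drops to a single bond, and C3-C6 drops to a single bond.

What stands at the product end? C1 and O8 are now an aldehyde group, attached to C2. C2 holds that aldehyde group, the cyclopentyl group, one hydrogen and C6. C6 holds the methyl group, one hydrogen, C2 and C3. C3 is double-bonded to C5, which is now a methylene end. C2 and C6 are the two stereocentres drawn in the product.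

What shape do the reacting atoms take between these two ends? At the saddle point the six reacting atoms form a ring, in the shape of a boat.

At B3LYP-D3(BJ)/def2-SVP in the gas phase: electronic energies, counted from the minimum at the reactant end of the path; a bond's progress is the share made of its change in Wiberg bond order between the path's two ends. The step has a barrier of 29.5 kcal/mol and a reaction energy of -13.9 kcal/mol. The saddle point has C2-C6 at 2.52 Å (bond order 0.25) and O8-C5 at 2.06 Å (bond order 0.33).

46%: so far, on the mean, the two forming and breaking bonds have come at the saddle point; over 2,117 steps of the class, computed alike, the median is 44%, and the middle eight tenths run from 37% to 54%: this step lies inside that span. Up to a reaction energy of -16.3 kcal/mol, their median, these steps make up the more downhill half, with saddle points at a median of 41%; the other half at 46%: in this class the bonds have come less far at the saddle points of the more downhill steps; this step is of the less downhill half. Its class beside two others computed alike, in the order of their median reaction energies; each gives that median and the median of how far the bonds have come at the saddle points: 120 steps of the kind an epoxidation of an alkene by a peracid (the Prilezhaev reaction): -52.6 kcal/mol, 28%; this step's own class, 2,117 steps: -16.3 kcal/mol, 44%; 408 steps of the kind a cheletropic loss of sulfur dioxide from a 3-sulfolene to a diene: +1.1 kcal/mol, 54%. Eight of ten or more of the steps of this step's class keep within 10 points of its median; allow for as much on a next step of the class; less far the more downhill that next step is. At the more reliable ωB97M-V/def2-TZVP the median reaction energy for the cheletropic loss of sulfur dioxide from a 3-sulfolene to a diene would be about +14 kcal/mol in place of +1.1 kcal/mol.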